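What happens to the bonds when this amine meets this bromide, and how high is the climb?

Start with what sits on the reacting atoms, here in the reaction as drawn: `C[N:7](C)Cc1ccc(F)cc1.N#C[CH2:8][Br:5]>>C[N+:7](C)(Cc1ccc(F)cc1)[CH2:8]C#N.[Br-:5]`. In `C[N:7](C)Cc1ccc(F)cc1`, N7 is a tertiary amine nitrogen carrying two methyl groups and a benzyl group, whose ring bears a fluorine para to the methylene link. In `N#C[CH2:8][Br:5]`, C8 is a methylene carbon bearing a cyano group and Br5. Two bonds are at stake: N7-C8 forms and C8-Br5 breaks. On the right-hand side of the drawing, N7 carries a formal positive charge and Br5 stands alone as bromide with a formal negative charge. As drawn, from left to right, this step is a Menshutkin reaction (an amine with an alkyl halide).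

Now think as someone who has only these structures and no numbers. From them one would expect a single transition state and a single stage. The forecaster reasoned that the cyano group on C8 should stabilise the transition state and lower the barrier. The forecaster expected bromide to leave readily and to lower the barrier further. The forecaster argued that charged products from neutral reactants, with the cyano group assisting, should let C8-Br5 stretch before N7-C8 is developed. The forecaster concluded that C8-Br5 would change earlier and that the transition state would lie centrally.

Now follow the path itself. What follows is electronic energy at B3LYP-D3(BJ)/ma-def2-SVP (with p functions on hydrogen) in a conductor-like polarizable continuum model of acetonitrile wherever nothing else is named, with each barrier counted from the complex of the two partners; the geometries were optimised in that medium too. By bond order is meant the Wiberg bond order in the IAO basis, by charge the IAO charge.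

Keep an eye on N7, C8 and Br5: 5% into the stretch of the path in which the bonds change, the electronic energy at B3LYP-D3(BJ)/ma-def2-SVP (with p functions on hydrogen) in a conductor-like polarizable continuum model of acetonitrile stands at 2.5 kcal/mol above the complex of the two partners; N7-C8 is 2.58 Å long (bond order 0.07), C8-Br5 is 2.09 Å long (0.85).

Where does the transition state lie? The transition state lies at 39% of the stretch of the path in which the bonds change. The blind forecast that the transition state would be central does not hold: judged by how far the bond changes have come, the transition state is early.

How high is that point? The calculation gives a 7.7 kcal/mol barrier in electronic energy above the complex of the two partners at B3LYP-D3(BJ)/ma-def2-SVP (with p functions on hydrogen) in a conductor-like polarizable continuum model of acetonitrile. Beside it stands a 14.4 kcal/mol barrier in electronic energy above the complex of the two partners at ωB97M-V/def2-TZVP//B3LYP-D3(BJ)/ma-def2-SVP (with p functions on hydrogen) in a conductor-like polarizable continuum model of acetonitrile. On the height, the blind forecast of 18.0 kcal/mol for the barrier in electronic energy above the complex of the two partners at B3LYP-D3(BJ)/ma-def2-SVP (with p functions on hydrogen) in a conductor-like polarizable continuum model of acetonitrile was 10.3 kcal/mol too high.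

Return to N7-C8 and C8-Br5: 39% into the stretch of the path in which the bonds change, the electronic energy at B3LYP-D3(BJ)/ma-def2-SVP (with p functions on hydrogen) in a conductor-like polarizable continuum model of acetonitrile stands at 7.7 kcal/mol above the complex of the two partners; N7-C8 is 2.25 Å long (bond order 0.30), C8-Br5 is 2.40 Å long (0.52).

The point at 39% of that stretch is not the path's end: its energy stands 32.9 kcal/mol above the minimum at the product end of the path. The step comes to a -25.2 kcal/mol reaction energy in electronic energy between the minima at the two ends of the path at B3LYP-D3(BJ)/ma-def2-SVP (with p functions on hydrogen) in a conductor-like polarizable continuum model of acetonitrile.

The blind forecast that the path would run in one stage holds: along the path the bonds change in one stage. As for the sequence, the forecast that C8-Br5 would change before N7-C8 along the path has the numbers leaning in its favour: the bond orders put C8-Br5 ahead, though the lead is not wide enough on every measure for a firm call.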